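Which bonds have to be made, and which broken, in `C[C:1]#[N+:5][CH-:3]/[C:9](C)=[N:6]/c1cccc(F)c1>>C[c:1]1[n:5][cH:3][c:9](C)[n:6]1-c1cccc(F)c1`? As drawn, from left to right, this step is a ring closure of a C-imidoyl nitrile ylide to an imidazole. Start with C1-N6: it is the one new bond, and you will find no pair of atoms that loses its bond outright. What is each molecule? The one on the left is an open chain with two formal charges, plus on N5 and minus on C3. The one on the right is a neutral imidazole, and its ring has five members. What sits at the two ends of the new bond? At one end stands C1, the nitrile carbon of the ylide, and it carries a methyl group. At the other end stands N6, the imine nitrogen, and it carries the meta-fluorophenyl group. And the two carbon atoms between the ends of the chain? C3 carries a single hydrogen, and C9 carries another methyl group. What do the remaining bonds do? Draw the imidazole with localised double bonds and you can read them off. C9-N6 drops to a single bond. C3-C9 rises to a double bond. C1-N5, a triple bond on the left, stands as a double bond on the right. The formal charges on N5 and C3 are gone on the right. For both reaction energies the reactant side's energy is taken off the product side's: a difference between the reactant and the product, each at its lowest located minimum; geometries, harmonic frequencies and energies are all computed at B3LYP-D3(BJ)/def2-SVP in the gas phase; the class is one in which one molecule becomes another. This step's reaction energy: -56.0 kcal/mol in electronic energy, -53.2 kcal/mol with zero-point energy; the correction is +2.8 kcal/mol. Every vibration keeps some energy even at absolute zero, its zero-point energy; the number of molecules stays the same, so no free motion is traded for vibration: the correction comes from vibrations that have grown stiffer or softer. Class aside, over 14,077 computed steps in which one molecule becomes another, none larger than 26 non-hydrogen atoms, the median correction is 0.0 kcal/mol, four in five from -0.9 kcal/mol to +1.8 kcal/mol; for a step whose class is not counted, that gives: the electronic reaction energy as it stands, margin 1.8 kcal/mol. In this one class 43 steps are counted: median correction +3.0 kcal/mol, four fifths of them between +2.7 kcal/mol and +3.3 kcal/mol; the step told here stands inside that range. To estimate the reaction energy with zero-point energy of a further step of this class, add 3.0 kcal/mol to its electronic reaction energy and allow 0.3 kcal/mol (how far that range reaches from its median); neither margin says how accurate a reaction energy is at this level: each measures the spread of the correction. This step by the coarser rule: -56.0 kcal/mol unchanged, against -53.2 kcal/mol from the calculation, a gap of 2.8 kcal/mol, outside that rule's margin of 1.8 kcal/mol. Worked with the class's median, -56.0 kcal/mol plus 3.0 kcal/mol comes to -53.0 kcal/mol, 0.2 kcal/mol from the computed -53.2 kcal/mol, inside the class's margin of 0.3 kcal/mol; of the two the class's rule lands nearer. B3LYP-D3(BJ)/def2-SVP puts this step's electronic reaction energy too high: on the same geometries ωB97M-V/def2-TZVP gives -63.2 kcal/mol.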